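In `CC(=O)c1cc[c:1]([C:6](=O)[N:4]=[N+:7]=[N-:5])cc1>>CC(=O)c1cc[c:1]([N:4]=[C:6]=O)cc1.[N:7]#[N:5]`, C1-N4 has to form. C1-C6 has to break, and N4-N7 has to break as well.

The step drawn here, read from left to right, is a Curtius rearrangement.

What stands on the left? A single molecule, `CC(=O)c1cc[c:1]([C:6](=O)[N:4]=[N+:7]=[N-:5])cc1`: a benzene ring with an acetyl group on one carbon and, on the carbon opposite, an acyl azide group. Ring carbon C1 carries that group through the carbonyl carbon C6, and C6 carries a chain of three nitrogens, N4, N7 and N5. As drawn, N7 bears a formal positive charge and N5 a formal negative charge.

What stands on the right? Two molecules: the aryl isocyanate `CC(=O)c1ccc(N=C=O)cc1` and dinitrogen `[N:7]#[N:5]`, which holds N7 and N5. Neither carries a formal charge.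

Which bonds are new? C1-N4 forms, and the ring carbon C1 now has the nitrogen N4 as its partner where the carbon C6 stood on the left.

Which bonds are gone? C1-C6 breaks. N4-N7 breaks as well, and that cut releases N7 and N5 as a molecule of their own.

Which bonds differ in order as drawn? C6-N4, a single bond in the azide, rises to a double bond in the isocyanate. N7-N5, a double bond in the azide, rises to a triple bond in dinitrogen.

A single level serves throughout, B3LYP-D3(BJ)/def2-SVP in the gas phase, for geometries and harmonic frequencies too; throughout this class one molecule becomes two; a reaction energy here is the product side's energy less the reactant side's, taken between the separate, relaxed molecules of the two sides; each species counts as an ideal gas at 1 atm, 298.15 K.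

This step's reaction energy: -45.2 kcal/mol in electronic energy, -58.0 kcal/mol in free energy; the correction is -12.8 kcal/mol.

The entropy term alone comes to -11.1 kcal/mol: two molecules move and turn freely where one did, and what was vibration is now free motion; the remaining -1.7 kcal/mol of the correction comes from zero-point energy and thermal enthalpy.

Over 8,144 computed steps of every class in which one molecule becomes two (up to 24 non-hydrogen atoms), -15.1 kcal/mol is the median correction, and from -17.1 kcal/mol to -13.3 kcal/mol lie four in five; without a class to go by, the estimate is the electronic reaction energy less 15.1 kcal/mol, give or take 2.0 kcal/mol. That margin comes from the steps counted, most of which lose a small molecule, and does not hold for every class: many steps that split a molecule take off about 18 kcal/mol.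

Set apart as this class, 224 counted steps show a median correction of -12.7 kcal/mol, with -13.3 kcal/mol to -12.0 kcal/mol for four in five; the step told here stands inside that range.

Knowing the class sharpens the estimate: take 12.7 kcal/mol off the electronic reaction energy of a further step to reach the one in free energy, margin 0.7 kcal/mol, as far as that range reaches from the median; a margin here is on the correction alone, not on the reaction energy's own accuracy.

For this step the coarser estimate is -60.3 kcal/mol, the computed value -58.0 kcal/mol: 2.3 kcal/mol away, outside the coarser rule's margin of 2.0 kcal/mol.

With the class known, -45.2 kcal/mol less 12.7 kcal/mol comes to -57.9 kcal/mol, which leaves 0.1 kcal/mol to the computed -58.0 kcal/mol, inside the class's margin of 0.7 kcal/mol; on this step the class's rule is the closer of the two. B3LYP-D3(BJ)/def2-SVP puts this step's electronic reaction energy too high: on the same geometries ωB97M-V/def2-TZVP gives -54.0 kcal/mol.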